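The question is which bonds change in `[H]/[N:4]=[N:9]\[C:2](=C)[C:5](C)=O>>C=[C:2]=[N:9][NH:4][C:5](C)=O` and how high the barrier of this step comes out. C5-N4 has to be made and C5-C2 has to be broken, with C2-N9 and N9-N4 changing in order in the same step. The steps of its class are taken from two public data sets and computed anew: those in which the same pattern of bonds between the same elements forms, breaks and changes in order. The reactant `[H]/[N:4]=[N:9]\[C:2](=C)[C:5](C)=O` is an open chain with C2 at its branch point. C2 carries three neighbours: a methylene carbon joined by a double bond, N9 joined by a single bond, and C5 joined by a single bond. C5 is the carbonyl carbon of an acetyl group; besides C2 it bears a methyl group and a doubly bonded oxygen. N9 is doubly bonded to N4, and N4 carries one hydrogen at the end of the chain. The bond that has to break joins two carbons that each carry a double bond, C2 to the methylene carbon and C5 to oxygen. The new bond joins that carbonyl carbon to the hydrogen-bearing nitrogen, which lies two bonds away from C2 through N9. At the transition state C2, N9, N4 and C5 form a ring of four atoms. The acetyl group passes from C2 to N4. C2-N9 rises to a double bond and N9-N4 drops to a single bond. The product `C=[C:2]=[N:9][NH:4][C:5](C)=O` is again an open chain, a ketenimine: C2 now bears two double bonds, one to the methylene carbon and one to N9, and N4 bears the hydrogen, the acetyl group and N9, each by a single bond. Counted from the minimum at the reactant end of the path: electronic energies, gas phase, geometries from B3LYP-D3(BJ)/def2-SVP throughout. 76.1 kcal/mol at B3LYP/def2-SVP, 75.8 kcal/mol at B3LYP-D3(BJ)/def2-SVP: this step's barrier moves by -0.3 kcal/mol between the two. Eight of ten of the 30 steps of its class computed alike show a move between -1.1 kcal/mol and +0.3 kcal/mol, with a median of -0.5 kcal/mol: this step lies inside that span. The class's median move, -0.5 kcal/mol, is small: what counts on a next step of this class computed alike is the allowance: the barrier at B3LYP/def2-SVP with the median added came within 0.8 kcal/mol of the barrier at B3LYP-D3(BJ)/def2-SVP in eight of ten or more of these steps. This step's own sum, 75.6 kcal/mol, misses its barrier at B3LYP-D3(BJ)/def2-SVP by 0.2 kcal/mol: within the allowance; without the median added the miss is 0.3 kcal/mol; this step is one of the 30 steps counted.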